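A forecaster working from the drawing alone could see the structures, the bonds that change, the level and the medium, but could see no computed number. The step as drawn is `C[S@@:6]([CH2:7][C:9](c1ccc(F)cc1)=[CH2:2])=[O:3]>>C[S:6][O:3][CH2:2][C:9](c1ccc(F)cc1)=[CH2:7]`. The step drawn here, read from left to right, is a [2,3]-sigmatropic rearrangement of an allylic sulfoxide or selenoxide (the Mislow-Evans type). In the reactant, S6 carries a methyl group, O3 and C7. C7 is joined to C9, and C9 bears the fluorophenyl group and a double bond to C2. In the product, O3 stands between S6 and C2, and the double bond lies between C9 and C7. The new bond C2-O3 forms, C7-S6 breaks, C9-C7 rises to a double bond, and C2-C9 and S6-O3 each drop to a single bond. What can such a drawing say about the height of the barrier and the shape of the saddle point?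

The forecaster pictured S6, C7, C9, C2 and O3 closing into a five-membered cyclic transition state. The forecaster began from the range it expected for pericyclic shifts of sulfoxides. The forecaster reasoned that the fluorophenyl group on C9 would stabilize partial charge or radical character across the allyl unit, and that the barrier would be lowered somewhat, though the premise is probably mistaken, since such character sits mainly on the end carbons of an allyl unit and C9 is the middle one. The forecaster judged the sulfoxide side to be the preferred one because its sulfur-oxygen bond should be strong and the one in the product weak. This direction would then be uphill, and the transition state should resemble the product. The forecaster inferred that the forming C2-O3 bond would be fairly short at the saddle point, and that the breaking C7-S6 bond would be considerably stretched. The forecaster concluded that the transition state would be late.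

Now the energies. Here the level is B3LYP-D3(BJ)/def2-TZVP//B3LYP-D3(BJ)/def2-SVP in the gas phase, energies are told in electronic energy and a barrier is measured from the reactant at its lowest located minimum, save where something else is named. The path has a single stage. Over that path the calculation arrives at a 2.3 kcal/mol reaction energy at B3LYP-D3(BJ)/def2-TZVP//B3LYP-D3(BJ)/def2-SVP in the gas phase, in electronic energy, between the reactant and the product, each at its lowest located minimum. With the saddle point and the minima on both sides kept as optimised at B3LYP-D3(BJ)/def2-SVP, the barrier in electronic energy above the reactant at its lowest located minimum in the gas phase comes to 14.0 kcal/mol at B3LYP-D3(BJ)/def2-SVP, 21.1 kcal/mol at M06-2X/6-311+G(d,p), 25.8 kcal/mol at M06-2X/def2-TZVP, 17.1 kcal/mol at PBE0-D3(BJ)/def2-SVP and 20.6 kcal/mol at B3LYP-D3(BJ)/def2-TZVP. The blind forecast of 22.0 kcal/mol for the barrier in electronic energy above the reactant at its lowest located minimum at B3LYP-D3(BJ)/def2-TZVP//B3LYP-D3(BJ)/def2-SVP in the gas phase lies 1.4 kcal/mol over the calculated value and counts as a hit.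

The geometry comes next, beginning with the carbon-sulfur bond. This bond enters with a C7-S6 distance of 1.88 Å at the reactant end of the path and reaches a C7-S6 distance of 2.45 Å at the transition state. The forecast of 2.35 Å for C7-S6 is 0.10 Å shorter than the calculated value and counts as a hit. The carbon-oxygen bond finishes with a C2-O3 distance of 1.44 Å at the product end of the path, and on the way there the optimised saddle point has a C2-O3 distance of 2.05 Å at the transition state. The forecast of 1.95 Å for C2-O3 is 0.10 Å shorter than the calculated value and counts as a hit.

How far has the electronic structure moved at the saddle point? Bond orders are Wiberg bond orders in the IAO basis and charges are IAO charges, at B3LYP-D3(BJ)/def2-SVP. The sulfur-oxygen unit begins with S6 with a charge of 1.04 e at the reactant end of the path and O3 with a charge of -0.87 e. The saddle point then holds S6 with a charge of 0.68 e at the transition state and O3 with a charge of -0.68 e. For the bonds that form and break, the computed structure has a bond order of 0.38 for C2-O3 and a bond order of 0.38 for C7-S6. Along the allyl unit and on sulfur, the calculation has a bond order of 1.41 for C9-C7, a bond order of 1.41 for C2-C9 and a bond order of 1.16 for S6-O3. C2-O3 stands at 38% of its change in bond order, and C7-S6 stands at 54% of its change in bond order. The two forming and breaking bonds have made 46% of their change in bond order on average. The same structure carries a synchronicity of 0.82 at the transition state. The blind forecast that the transition state would be late does not hold: this is a central transition state.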